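Start with what you can see on the board, before any energy comes into it. Here is the first molecule, `CC[C:8](C)=[N+:3]=[N-:9]`, a diazo compound. Its carbon C8 carries an ethyl group and a methyl group, and the chain of N3 and then N9 runs out from that carbon. Here is the second, `CC(C)C[C:1]#[CH:6]`, a terminal alkyne. Its carbon C1 carries an isobutyl group, and its carbon C6 carries a hydrogen. So one end of the diazo chain is a carbon with two alkyl groups, the other end is a bare nitrogen, and the two ends of the triple bond differ as well.

How many ways can these two molecules join? Two, and two new bonds form on each. Written out, the substituted carbon at carbon path is `CC[C:8](C)=[N+:3]=[N-:9].CC(C)C[C:1]#[CH:6]>>CC[C@@:8]1(C)[N:3]=[N:9][CH:6]=[C:1]1CC(C)C`: C8 bonds to C1, N9 bonds to C6, and the product is `CC[C@@]1(C)N=NC=C1CC(C)C`. The substituted carbon at nitrogen path is `CC[C:8](C)=[N+:3]=[N-:9].CC(C)C[C:1]#[CH:6]>>CC[C@:8]1(C)[N:3]=[N:9][C:1](CC(C)C)=[CH:6]1`: C8 bonds to C6, N9 bonds to C1, and the product is `CC[C@@:8]1(C)[CH:6]=[C:1](CC(C)C)[N:9]=[N:3]1`. Count round either product and you find a five-membered ring. In both, C8-N3 drops to a single bond, and a double bond remains between C1 and C6. The two products differ in one thing: the neighbour of the isobutyl-bearing carbon.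

Which way would you bet from the structures alone? The forecaster reasoned that the two alkyl groups on C8 would push electron density into the diazo carbon. The filled orbital of the diazo compound should then meet the empty orbital of the alkyne. That filled orbital should have its largest lobe on C8. The forecaster reasoned that the alkyl group on C1 would polarize the triple bond and give the empty orbital its larger lobe on C6, which is probably mistaken: an alkyl group usually makes that orbital slightly larger on the substituted carbon. On the forecaster's premise, the best orbital match would then put C8 onto C6 and N9 onto C1. Bonding C8 to C1 would gather the alkyl groups of both partners around one forming bond, while bonding C8 to C6 would leave the isobutyl group beside the slim N9. The forecaster expected that the substituted carbon at nitrogen path would have the lower barrier. The forecaster reasoned that a weak polarizer and a flexible isobutyl group would limit the gap between the barriers without erasing it.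

The level is ωB97M-V/def2-TZVP//B3LYP-D3(BJ)/def2-SVP in the gas phase, the energies are given in electronic energy and a barrier is counted from the separated molecules, unless something else is named. Now the two barriers. The blind forecast that the substituted carbon at nitrogen path would have the lower barrier holds: the barrier in electronic energy above the separated molecules at ωB97M-V/def2-TZVP//B3LYP-D3(BJ)/def2-SVP in the gas phase on the substituted carbon at nitrogen path, 11.8 kcal/mol, is lower than that on the substituted carbon at carbon path, 12.9 kcal/mol. The blind forecast of 2.5 kcal/mol for the gap by which the substituted carbon at nitrogen path would lie below the other, both barriers taken in electronic energy above the separated molecules at ωB97M-V/def2-TZVP//B3LYP-D3(BJ)/def2-SVP in the gas phase, came out 1.4 kcal/mol too large, which counts as a hit.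

In the calculation, the barrier in electronic energy above the separated molecules at ωB97M-V/def2-TZVP//B3LYP-D3(BJ)/def2-SVP in the gas phase of the substituted carbon at nitrogen path lies 1.1 kcal/mol below that of the substituted carbon at carbon path. The substituted carbon at nitrogen path is favoured over the substituted carbon at carbon path, of the paths computed.

What do the two transition states look like? On each path the reacting atoms form a ring of five atoms. And how far have the new bonds come? By bond order is meant the Wiberg bond order in the IAO basis, at B3LYP-D3(BJ)/def2-SVP. Look at the transition state where C8 meets C1. C8-C1 has made 27% of its change in bond order at the transition state of the substituted carbon at carbon path, and N9-C6 has made 24% of its change in bond order. Now the transition state where C8 meets C6. C8-C6 has made 29% of its change in bond order at the transition state of the substituted carbon at nitrogen path, and N9-C1 has made 21% of its change in bond order. Where does that put the saddle points along the way? The transition state is early in both paths.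

Set the two side by side, starting with the mean of the forming bonds. The mean share of their change in bond order that the two forming bonds have made at the transition state of the substituted carbon at carbon path, 26%, and that at the transition state of the substituted carbon at nitrogen path, 25%, are about the same. How evenly do the two bonds of each pair move? The synchronicity at the transition state of the substituted carbon at nitrogen path, 0.84, is smaller than that at the transition state of the substituted carbon at carbon path, 0.93.

And the far end of each path, the two ring products? The reaction energy in electronic energy between the separate, relaxed molecules of the two sides at ωB97M-V/def2-TZVP//B3LYP-D3(BJ)/def2-SVP in the gas phase on the substituted carbon at carbon path, -60.1 kcal/mol, and that on the substituted carbon at nitrogen path, -59.8 kcal/mol, are about the same.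

One last pair of barriers to set beside the first. The barrier in electronic energy above the separated molecules at B3LYP-D3(BJ)/def2-SVP in the gas phase on the substituted carbon at nitrogen path, 8.8 kcal/mol, is lower than that on the substituted carbon at carbon path, 10.0 kcal/mol.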